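Which groups sit on the reacting atoms? The reaction is drawn as `FC(F)(F)c1ccc([S@@:2]([CH2:8][CH3:5])=[O:7])cc1>>[CH2:5]=[CH2:8].FC(F)(F)c1ccc([S:2][OH:7])cc1`, with the sulfoxide `CC[S@@](=O)c1ccc(C(F)(F)F)cc1` on the left. As drawn, from left to right, this step is a sulfoxide syn elimination.

What does the sulfur carry? S2 has three groups as drawn: O7, joined by a double bond; the ethyl group, joined through C8; and a benzene ring. That ring has a trifluoromethyl group at the position opposite the carbon bonded to S2, and neither the ring nor that group takes part in any change of bond. The drawing also fixes the configuration at S2.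

What sits on the two carbons of the ethyl group? C8 is a methylene carbon, bonded to S2, to C5 and to two hydrogens. C5 is the methyl end of the chain: it carries three hydrogens, and H5 is the one that moves. No other substituent stands on either carbon. O7 is bonded to S2 alone.

Which bonds are lost? Two bonds break: H5-C5 and C8-S2. The ethyl group is severed from sulfur at C8, and C5 gives up H5.

What is new on the right? Two molecules stand there, an ethene and a sulfenic acid: `[CH2:5]=[CH2:8]` and `[OH:7][S:2]c1ccc(C(F)(F)F)cc1`. In the ethene, C5-C8 rises to a double bond, and each of these carbons now bears two hydrogens. In the sulfenic acid, H5-O7 forms: O7 now bears the former H5 and is drawn with a single bond to S2, and S2 still bears the benzene ring.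

Electronic energies in the gas phase, barriers from the reactant at its lowest located minimum; both levels on geometries from B3LYP-D3(BJ)/def2-SVP. Between B3LYP-D3(BJ)/def2-SVP and B3LYP-D3(BJ)/def2-TZVP this step's barrier moves by +6.8 kcal/mol: from 23.3 kcal/mol to 30.1 kcal/mol. Of its class 48 steps are computed alike: for them that move has a median of +6.5 kcal/mol, and eight of ten lie between +5.8 kcal/mol and +7.3 kcal/mol: this step lies inside that span. Add the class's median to a barrier at B3LYP-D3(BJ)/def2-SVP: in eight of ten or more of these steps the sum lay within 0.8 kcal/mol of the barrier at B3LYP-D3(BJ)/def2-TZVP; on a next step of the class allow for as much. On this step itself 23.3 kcal/mol with the median added gives 29.8 kcal/mol, 0.3 kcal/mol from the 30.1 kcal/mol at B3LYP-D3(BJ)/def2-TZVP: within that allowance; taken as it is, the barrier at B3LYP-D3(BJ)/def2-SVP misses that at B3LYP-D3(BJ)/def2-TZVP by 6.8 kcal/mol; this step is itself among the 48 steps counted.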